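`C[BH-:5](C)[N+:3](c1ccco1)=[C:8](C)C>>C[B:5](C)[N:3](c1ccco1)[CH:8](C)C`

`COC[N+:3]([BH-:5](C)C)=[C:8](C)C>>COC[N:3]([B:5](C)C)[CH:8](C)C`

Each of the two reactions drawn here, read from left to right, is a hydride shift from boron to carbon in the Lewis adduct of a borane and an imine.

Both reactions share the same reacting core. B5 carries two methyl groups and the hydrogen H5, and it is bonded to N3. N3 is the imine nitrogen, double-bonded to C8, and C8 carries two methyl groups of its own. As drawn, B5 bears a formal negative charge and N3 a formal positive charge. In both members H5 passes from boron to carbon: the H5-C8 bond forms, the B5-H5 bond breaks, and C8-N3 drops to a single bond. The one group that differs is the third substituent on N3. In the 2-furyl member it is a five-membered ring with one oxygen, attached through the ring carbon next to that oxygen. In the methoxymethyl member it is a methylene carbon attached to N3 and carrying a methoxy group. Either way, the group sits directly on N3, an atom that loses a bond to C8 and stands between B5 and C8. Each product is a neutral molecule with three groups on N3: the dimethylboryl group at B5, an isopropyl group built from C8 and the former H5, and the untouched 2-furyl or methoxymethyl group.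

The barriers are told in electronic energy, in the gas phase; no lower barrier is named where the two lie within 1.0 kcal/mol; the two barriers have one kind of zero: the reactant at its lowest located minimum; the geometries come from B3LYP-D3(BJ)/def2-SVP for both levels.

For the 2-furyl member the barrier at M06-2X/def2-TZVP is 20.7 kcal/mol, for the methoxymethyl member it is 25.1 kcal/mol: the 2-furyl member has the lower one, by 4.4 kcal/mol.

The 2-furyl member's barrier stands at 21.3 kcal/mol and the methoxymethyl member's at 23.8 kcal/mol at ωB97M-V/def2-TZVP, a gap of 2.5 kcal/mol with the 2-furyl member as the lower.

Going from M06-2X/def2-TZVP to ωB97M-V/def2-TZVP, the barrier of the 2-furyl member moves by +0.6 kcal/mol, that of the methoxymethyl member by -1.3 kcal/mol; with its sign, as the methoxymethyl member's barrier less the 2-furyl member's, the gap reads +4.4 kcal/mol and then +2.5 kcal/mol: a move of 1.9 kcal/mol.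

For the 115 pairs counted in this class, which 80 reactions make up, 0.5 kcal/mol is the median size of a barrier's move and 0.4 kcal/mol that of a gap's; eight of ten gaps move by 0.8 kcal/mol or less; where the gap is called at M06-2X/def2-TZVP, in 73 pairs, the order holds at ωB97M-V/def2-TZVP in 70, turns in none and is too close to call in 3; this pair is one of those counted.

For a further pair of this class, the gap at ωB97M-V/def2-TZVP is estimated as the gap at M06-2X/def2-TZVP, plus or minus 0.8 kcal/mol in eight cases of ten; a barrier by itself moves by 0.5 kcal/mol in the median, more than a gap (0.4 kcal/mol) but less than twice as far; these numbers are on the change of level alone, not on how true either level is.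

Worked on this pair: a move of 1.9 kcal/mol, beyond the 0.8 kcal/mol that eight of ten keep; and the order stands: the lower barrier is the 2-furyl member's at M06-2X/def2-TZVP and at ωB97M-V/def2-TZVP.

How often such an estimate holds was counted on some computed cases of the class; for further cases it may hold less often.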